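Student: In `C=COC/C=C/c1ccc(Br)cc1`, what happens to the bonds on the way to the aldehyde, and how high is the climb?

Start with what the drawing shows. With labels the reactant is `Brc1ccc(/[CH:4]=[CH:3]/[CH2:1][O:7][CH:2]=[CH2:8])cc1`. The oxygen O7 carries two groups: a vinyl group made of C2 and the terminal methylene C8, and the methylene C1. C1 is joined to C3, and C3 is double-bonded to C4. C4 bears the para-bromophenyl ring. Counting round from C8 through C2, O7, C1 and C3 to C4 gives six atoms in a chain.

Now the product, `Brc1ccc([C@@H:4]([CH2:8][CH:2]=[O:7])[CH:3]=[CH2:1])cc1`. C8-C4 forms. O7-C1 breaks. C2-O7 rises to a double bond, which gives the aldehyde. C1-C3 rises to a double bond, which gives the terminal vinyl group. C8-C2 drops to a single bond, and C3-C4 drops to a single bond. At the transition state the reacting atoms form a ring of six atoms in a chair shape.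

What would one expect from the structures alone? A forecaster who saw no numbers reasoned that the aryl group conjugates with the C3-C4 double bond of the reactant. It reasoned that this conjugation would be lost as C4 becomes tetrahedral, so the barrier should be raised somewhat. The forecaster argued that the allylic fragment would gain from benzylic delocalization, so the loss of the carbon-oxygen bond should run ahead of the making of the carbon-carbon bond. The forecaster thought the imbalance would stay limited, so that the path should have one transition state and no intermediate. The forecaster pictured both bonds as partly developed at the top, and it guessed a central transition state.

Now follow the path itself. Two conventions come in here: unless something else is named, an energy here is an electronic energy at B3LYP-D3(BJ)/def2-SVP in the gas phase, and a barrier is counted from the minimum at the reactant end of the path, and bond orders are Wiberg bond orders in the IAO basis.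

Look at the two ends of the chain and at the ether bond on the way up. 27% into the stretch of the path in which the bonds change, the electronic energy at B3LYP-D3(BJ)/def2-SVP in the gas phase stands at 23.7 kcal/mol above the minimum at the reactant end of the path; C8-C4 is 2.51 Å long (bond order 0.16), O7-C1 is 1.82 Å long (0.58).

Where is the top? The transition state lies at 41% of the stretch of the path in which the bonds change. For the height, the calculation gives a barrier in electronic energy above the minimum at the reactant end of the path at B3LYP-D3(BJ)/def2-SVP in the gas phase that comes to 26.1 kcal/mol. A single-point energy on the same geometries yields a barrier in electronic energy above the minimum at the reactant end of the path at ωB97M-V/def2-TZVP//B3LYP-D3(BJ)/def2-SVP in the gas phase that comes to 31.8 kcal/mol. On the height, the blind forecast of 31.0 kcal/mol for the barrier in electronic energy above the minimum at the reactant end of the path at B3LYP-D3(BJ)/def2-SVP in the gas phase was 4.9 kcal/mol too high.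

Past the top, look again at the same two bonds. 51% into the stretch of the path in which the bonds change, the electronic energy at B3LYP-D3(BJ)/def2-SVP in the gas phase stands at 24.9 kcal/mol above the minimum at the reactant end of the path; C8-C4 is 2.28 Å long (bond order 0.41), O7-C1 is 2.11 Å long (0.25).

How do the two bonds stand relative to each other? O7-C1 is half changed at 34% of the stretch of the path in which the bonds change, and C8-C4 is half changed at 57% of that stretch. Concerning the sequence, the blind forecast that O7-C1 would change before C8-C4 along the path holds: along the path C8-C4 lags behind O7-C1.

As to where the top sits, the forecast that the transition state would be central holds: judged by how far the bond changes have come, the transition state is central.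

The forecast that the path would run in one stage holds: the path runs in one stage.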